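`NC[C@@H:3](N)[C:8]#[N:4]`

Two bonds are at issue in this step: C3-C8 breaks and C3-N4 forms. In the reactant `NC[C@@H:3](N)[C:8]#[N:4]` the stereogenic carbon C3, which also carries an amino group and an aminomethyl group, is joined to the cyano group through its carbon atom C8. In the product `NC[C@@H:3](N)[N+:4]#[C-:8]` the same two-atom unit is attached to C3 through its nitrogen atom N4, which is now drawn with a positive formal charge, while C8 has become the terminal atom and is drawn with a negative one. The triple bond between C8 and N4 is drawn on both sides of the equation, and the remainder of the skeleton is untouched. The whole event is thus the passage of one carbon centre from one end of the two-atom unit to the other.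

The saddle point for this passage, and the minima on both sides of it, were optimised at B3LYP-D3(BJ)/def2-SVP in the gas phase; every other level discussed below is a single point on those geometries. What remains open is quantitative. How high is the barrier at the level of the geometries? What does each of the other levels give for the same saddle point? By how much does each differ from the level of the geometries?

A convention is needed before any energy is quoted: unless something else is named, an energy here is an electronic energy at B3LYP-D3(BJ)/def2-SVP in the gas phase, and a barrier is counted from the minimum at the reactant end of the path. For the barrier itself, on the geometries optimised at B3LYP-D3(BJ)/def2-SVP, the saddle point's and those of the minima on both sides, the barrier in electronic energy above the minimum at the reactant end of the path in the gas phase comes to 49.9 kcal/mol at B3LYP-D3(BJ)/def2-SVP, 50.7 kcal/mol at B3LYP/def2-SVP, 49.6 kcal/mol at M06-2X/def2-TZVP and 48.0 kcal/mol at ωB97M-V/def2-TZVP.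

The reaction energies deserve separate mention. The level of the geometries yields a reaction energy of 15.9 kcal/mol in electronic energy between the minima at the two ends of the path at B3LYP-D3(BJ)/def2-SVP in the gas phase. The single points give, in turn, a reaction energy of 16.2 kcal/mol in electronic energy between the minima at the two ends of the path at B3LYP/def2-SVP//B3LYP-D3(BJ)/def2-SVP in the gas phase, a reaction energy of 16.0 kcal/mol in electronic energy between the minima at the two ends of the path at M06-2X/def2-TZVP//B3LYP-D3(BJ)/def2-SVP in the gas phase and a reaction energy of 16.2 kcal/mol in electronic energy between the minima at the two ends of the path at ωB97M-V/def2-TZVP//B3LYP-D3(BJ)/def2-SVP in the gas phase.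

There remain the shifts of the barrier, taken in the same order of levels. As for the dispersion term, at B3LYP-D3(BJ)/def2-SVP, in electronic energy, the D3(BJ) dispersion term moves the barrier, counted from the minimum at the reactant end of the path, by 0.8 kcal/mol, which counts as about the same. For the next level, set against B3LYP-D3(BJ)/def2-SVP, M06-2X/def2-TZVP//B3LYP-D3(BJ)/def2-SVP moves the barrier, counted from the minimum at the reactant end of the path, by 0.4 kcal/mol, which counts as about the same, both in electronic energy in the gas phase. Finally, set against B3LYP-D3(BJ)/def2-SVP, ωB97M-V/def2-TZVP//B3LYP-D3(BJ)/def2-SVP lowers the barrier, counted from the minimum at the reactant end of the path, by 1.9 kcal/mol, both in electronic energy in the gas phase.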